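`[Pd+:7](<-[P:1](C)(C)C)(<-[OH:4][B-:2]1(OCCO1)[c:3]1ccc(F)cc1)[c:8]1cc(C(F)(F)F)cnc1N1CCN(CCC1)C([NH:5]c1cc(F)cc(c1)F)=O>>[Pd:7](<-[P:1](C)(C)C)(<-[OH:4][B:2]1OCCO1)([c:3]1ccc(F)cc1)[c:8]1cc(cnc1N1CCCN(CC1)C(=O)[NH:5]c1cc(F)cc(F)c1)C(F)(F)F`

Start at the outer end of the drawing, at the phenyl ring with two fluorines. It sits on N5, the urea nitrogen that carries a hydrogen. The urea carbonyl leads into a seven-membered ring with two nitrogens, and the far nitrogen of that ring sits on a pyridine bearing a trifluoromethyl group. Next to the carbon holding that nitrogen comes C8, and C8 is bonded to Pd7. The metal, drawn with a positive charge, also holds P1 and O4. O4 carries H4 and B2. B2, drawn with a negative charge, sits in a five-membered ring with two oxygens and holds C3 of a phenyl ring with one fluorine opposite C3. What happens here is the transmetalation of an aryl boronate to palladium. That fluorophenyl ring is the group that moves. The end drawing has a neutral boron with three oxygens, and Pd7 with four partners: C3, C8, P1 and O4. The phosphine is trimethylphosphine, bound through P1. The drawing gives the connections and leaves the shape open. The neural network potential OrbMol v2 yielded both energies and geometries.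

How far is C3 from the metal before the step begins? C3 already touches Pd7 at the start, though the drawing shows no bond between the two. Pd7-C3 comes to 2.13 Å in the transition state, against 2.37 Å at the start and 2.06 Å at the end. At the start C3-B2 is 1.65 Å, at the transition state 2.12 Å. The bond Pd7-C3 is completed, and C3-B2 is lost. Which partners end up across from each other on the metal? Around Pd7, C3 faces P1 and O4 faces C8 at the transition state. At the saddle point the angle P1-Pd7-C3 is 166°, at the end 166°. What happens to the shape at boron? At the start the total of the angles between the oxygens at B2 is 329°, at the saddle point 348°, at the end 360°. What do the other bonds on Pd7 do? At the start Pd7-P1 is 2.23 Å, at the transition state 2.31 Å, at the end 2.36 Å. Pd7-C8 measures 1.99 Å at the transition state, against 1.99 Å at the start and 1.98 Å at the end. Pd7-O4 moves from 2.13 Å at the start to 2.16 Å at the transition state. The potential was trained to match ωB97M-V/def2-TZVPD. Where does H4 go? The contact H4···N5 passes from 3.2 Å at the start to 3.0 Å at the saddle and to 2.2 Å at the end.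

What does the step cost? Gas-phase electronic energy is meant, measured from the starting form, except where stated. This step carries a barrier of 13.3 kcal/mol in electronic energy and a barrier of 12.3 kcal/mol in free energy at 298 K, low modes treated after Grimme. The barrier rests on a single starting conformer. Counted from the start, the final form is 7.2 kcal/mol higher in electronic energy. The end form faces a return barrier of 6.1 kcal/mol in electronic energy. In free energy at 298 K, the end minus the start is 6.7 kcal/mol. Only this step of the coupling was computed, starting from the bound boronate.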